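`[Rh+2:3]<-1<-2<-3<-4(<-[c]5([c]4(C)[c]3([c]1(C)[c-]25C)C)C)(<-[n:2]1n(c(=O)c(cc1-c1ccc(c[cH:5]1)NC(C)=O)C)Cc1ccc(cc1)Cl)[O:1]C(=[O:4])C(C)(C)C`

Next to Rh3 on our board sit a ring of carbons, the nitrogen N2 and the oxygen O1, and the step reads: `[Rh+2:3]<-1<-2<-3<-4(<-[c]5([c]4(C)[c]3([c]1(C)[c-]25C)C)C)(<-[n:2]1n(c(=O)c(cc1-c1ccc(c[cH:5]1)NC(C)=O)C)Cc1ccc(cc1)Cl)[O:1]C(=[O:4])C(C)(C)C>>[Rh+2:3]<-1<-2<-3<-4<-5(<-[c-]6(C)[c]4(C)[c]3([c]2(C)[c]16C)C)(<-[O:1]=C(C(C)(C)C)[OH:4])[c:5]1cc(NC(=O)C)ccc1-c1cc(c(=O)n([n:2]15)Cc1ccc(cc1)Cl)C`. At the start Rh3 holds pentamethylcyclopentadienyl and pivalate. The aryl ring carrying C5 and H5 hangs off the carbon next to N2 and bears an acetamide group, while the neighbouring ring nitrogen carries a chlorobenzyl group. What happens here is a carbon-hydrogen cleavage at rhodium in which a bound carboxylate takes the hydrogen. In the drawing Rh3-C5 and H5-O4 form while C5-H5 breaks. The origin of the energies and coordinates is a neural network potential, OrbMol v2. The whole holds a single positive charge, and the counterion was left out.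

The forecaster had the drawing, the kind of step and a note on the starting form, and no number. It read the metal as a crowded, electron-poor cationic centre, and it took the free carbonyl oxygen O4 as fairly basic, since the bulky alkyl group pushed electrons into the carboxylate and O4 sat well placed to reach H5. It pictured a concerted transfer through a ring at the saddle point, with the aryl ring twisting toward the diazine ring to bring C5 under the metal, at some cost in conjugation and in contact with the methyl groups. The benzyl group on the nitrogen beside N2 added crowding near the metal and the pivalate, which pushed its barrier slightly above that of a simple pyridine-directed case. The acetamide group meta to C5 did little to acidify the aryl carbon, though the cationic metal still polarised the bond well. It placed the transfer near its midpoint but slightly late, with C5 already drawn well in toward the metal. For the end it weighed a strong metal-aryl bond and a new ring against a good anionic oxygen donor turning into a weakly bound neutral acid on O1, and it let these roughly cancel, leaving the step slightly uphill.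

Now we open the calculation and follow the atoms one by one. How far has the metal reached toward C5? At the transition state Rh3-C5 stands at 2.22 Å; it is 2.66 Å at the start and 2.02 Å at the end. The guess for Rh3-C5 in the transition state, 2.26 Å, ended up 0.04 Å too long. Where is H5 on its way across? C5-H5 goes from 1.09 Å at the start to 1.33 Å in the transition state. The guess of 1.35 Å for C5-H5 at the saddle point was 0.02 Å too long. H5-O4 runs from 1.31 Å in the transition state to 0.98 Å at the end, and the angle C5-H5-O4 is 166° at the saddle. We glance at the other contacts on the metal too. Rh3-O1 moves from 2.04 Å through 2.10 Å at the transition state to 2.17 Å. Rh3-N2 is 2.23 Å at the start, 2.19 Å at the transition state and 2.18 Å at the end, and the angle N2-Rh3-C5 goes from 74° at the saddle point to 77° at the end.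

We turn to the energies. OrbMol v2 was fitted to ωB97M-V/def2-TZVPD; a small network trained at that level on similar steps corrected the electronic energies. The electronic energies contain no zero-point energy, while a hydrogen moves in this step. Gas-phase electronic energy is meant, counted from the starting minimum. From there we find a climb of 7.4 kcal/mol to the saddle point. A single initial conformer lies behind the barrier. Opening the carboxylate chelate comes before this step and is not in the barrier. On the barrier the forecaster gave 18.0 kcal/mol, which is 10.6 kcal/mol too high. At the end we trace a new ring through Rh3, N2 and C5, with the pivalic acid held on the metal through O1. The step ends 7.7 kcal/mol below its start. On the end minus the start the forecaster gave 3.0 kcal/mol, which is 10.7 kcal/mol too high. The other steps of the cycle were not computed.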